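Which carbon of the double bond does the sulfur end of `FC(F)[C:7]#[N+:1][S-:5]` take when it meets `C[C:4](C)=[CH:9]c1ccco1`? We start at the board with the atoms. In `FC(F)[C:7]#[N+:1][S-:5]` the chain runs C7, N1, S5: C7 carries the difluoromethyl group, N1 is drawn with a formal plus and S5 with a formal minus. In `C[C:4](C)=[CH:9]c1ccco1` the double bond joins C4, which carries two methyl groups, to C9, which carries one hydrogen and the furan ring.

The chain has two ends and the double bond has two carbons, so two pairings exist. Each one makes a new carbon-carbon bond and a new carbon-sulfur bond; what differs is which carbon goes with which end. On the methyl-bearing carbon at sulfur path, C7-C9 forms and S5-C4 forms, giving `C[C:4]1(C)[S:5][N:1]=[C:7](C(F)F)[C@@H:9]1c1ccco1`. On the methyl-bearing carbon at carbon path, C7-C4 forms and S5-C9 forms, giving `C[C:4]1(C)[C:7](C(F)F)=[N:1][S:5][C@H:9]1c1ccco1`. On both paths C4-C9 drops to a single bond, and C7-N1, drawn triple in `FC(F)[C:7]#[N+:1][S-:5]`, is drawn double in each product. We can read around the two rings to see the difference: S5, N1, C7, C9, C4 in `C[C:4]1(C)[S:5][N:1]=[C:7](C(F)F)[C@@H:9]1c1ccco1`, and S5, N1, C7, C4, C9 in `CC1(C)C(C(F)F)=NS[C@H]1c1ccco1`. Either way the ring of the drawn product has five members.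

That leaves us three questions. How far have the new bonds come at each saddle point? How high does each saddle point stand? And where do the two saddle points differ in their charges?

The charges are IAO charges and the bond orders are of Wiberg's kind, in the IAO basis, at B3LYP-D3(BJ)/def2-SVP. We take the methyl-bearing carbon at sulfur path now. C7-C9 has covered 30% of the way to its product bond order at the transition state of the methyl-bearing carbon at sulfur path, and S5-C4 has covered 25% of the way to its product bond order. Now the rival pairing, where the carbon with the two methyl groups meets C7. C7-C4 has covered 31% of the way to its product bond order at the transition state of the methyl-bearing carbon at carbon path, and S5-C9 has covered 18% of the way to its product bond order. Placing both saddle points on their paths, the transition state is early in both paths.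

Now the heights. What follows is electronic energy at ωB97M-V/def2-TZVP on geometries from B3LYP-D3(BJ)/def2-SVP in the gas phase wherever nothing else is named, with each barrier counted from the separated molecules. Setting the two paths side by side, from the methyl-bearing carbon at sulfur path to the methyl-bearing carbon at carbon path the barrier in electronic energy above the separated molecules at ωB97M-V/def2-TZVP//B3LYP-D3(BJ)/def2-SVP in the gas phase goes up by 1.9 kcal/mol, from 7.5 kcal/mol to 9.4 kcal/mol. At ωB97M-V/def2-TZVP, the methyl-bearing carbon at sulfur path is favoured over the methyl-bearing carbon at carbon path, of the paths computed. The two levels tried name different paths, and we return to that below.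

What differs at the two saddle points? We begin with the chain. At its carbon end, the charge on C7 at the transition state of the methyl-bearing carbon at carbon path, 0.03 e, is more negative than that at the transition state of the methyl-bearing carbon at sulfur path, 0.06 e. At its sulfur end, the charge on S5 at the transition state of the methyl-bearing carbon at sulfur path, 0.02 e, and that at the transition state of the methyl-bearing carbon at carbon path, 0.00 e, are about the same. What of the carbons of the double bond, with C9 bonding to C7 on the one path and to S5 on the other? On the methyl-bearing carbon at sulfur path we find -0.19 e on C9 at the transition state of the methyl-bearing carbon at sulfur path and 0.07 e on C4. On the methyl-bearing carbon at carbon path we find -0.14 e on C9 at the transition state of the methyl-bearing carbon at carbon path and 0.03 e on C4.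

And the two products? In the calculation, the reaction energy in electronic energy between the separate, relaxed molecules of the two sides at ωB97M-V/def2-TZVP//B3LYP-D3(BJ)/def2-SVP in the gas phase on the methyl-bearing carbon at sulfur path, -58.4 kcal/mol, and that on the methyl-bearing carbon at carbon path, -57.8 kcal/mol, are about the same.

That leaves the level that gave the geometries, and the barriers read there. As computed, the barrier in electronic energy above the separated molecules at B3LYP-D3(BJ)/def2-SVP in the gas phase on the methyl-bearing carbon at sulfur path, 3.1 kcal/mol, is higher than that on the methyl-bearing carbon at carbon path, 1.4 kcal/mol.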